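`C1CC1[C@@H:9]([O:2][CH:7]=[CH2:1])[CH:5]=[CH2:3]`

I start with the ring. Six atoms carry every change: C1, C7, O2, C9, C5, C3. I walk round them in the reactant, `C1CC1[C@@H:9]([O:2][CH:7]=[CH2:1])[CH:5]=[CH2:3]`. C1 is the methylene end of the vinyl ether and is doubly bonded to C7. C7 is singly bonded to O2. O2 is singly bonded to C9, the carbon that also carries the cyclopropyl group. C9 is singly bonded to C5, and C5 is doubly bonded to the methylene end C3. The chain is open between C3 and C1.

Now the product, `C1CC1/[CH:9]=[CH:5]\[CH2:3][CH2:1][CH:7]=[O:2]`. I compare bond by bond. C1-C3 forms. O2-C9 breaks. C7-O2 rises to a double bond, which gives the aldehyde. C9-C5 rises to a double bond, next to the cyclopropyl ring. C1-C7 drops to a single bond. C5-C3 drops to a single bond. The cyclopropyl ring itself is drawn the same on both sides, so I leave it alone. In the calculation the six reacting atoms form a chair at the transition state.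

What is open? Where on the path does the transition state lie? How high is it? Do the new carbon-carbon bond and the old carbon-oxygen bond change together or one after the other?

I need conventions to go on. For energies: unless something else is named, an energy here is an electronic energy at B3LYP-D3(BJ)/def2-SVP in the gas phase, and a barrier is counted from the minimum at the reactant end of the path. For bonds: bond orders are Wiberg bond orders in the IAO basis.

I go to the reactant end of the stretch and look at the two ends of the chain and at the ether bond. In the calculation, at 2% of the stretch of the path in which the bonds change the electronic energy at B3LYP-D3(BJ)/def2-SVP in the gas phase is 11.3 kcal/mol above the minimum at the reactant end of the path, with C1-C3 at 2.79 Å (bond order 0.04), O2-C9 at 1.49 Å (0.85).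

Next I want the top. The computed path places it plainly: the transition state lies at 42% of the stretch of the path in which the bonds change. The height there comes out as a barrier of 24.3 kcal/mol in electronic energy above the minimum at the reactant end of the path at B3LYP-D3(BJ)/def2-SVP in the gas phase. A single-point energy on the same geometry gives a barrier of 30.6 kcal/mol in electronic energy above the minimum at the reactant end of the path at ωB97M-V/def2-TZVP//B3LYP-D3(BJ)/def2-SVP in the gas phase.

Now I move past the top, toward the product end. I look at the same two distances again, and at the two bond orders beside them. On that side, at 74% of the stretch of the path in which the bonds change the electronic energy at B3LYP-D3(BJ)/def2-SVP in the gas phase is 13.4 kcal/mol above the minimum at the reactant end of the path, with C1-C3 at 2.03 Å (bond order 0.68), O2-C9 at 2.27 Å (0.11).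

One question is left, the sequence of the two sigma bonds. The answer: along the path O2-C9 changes before C1-C3.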